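Student: When I set a hydrogen shift beside a ring closure, what in the two drawings deserves my attention?

Tutor: Look at the two drawings. The first reaction is `[H]/[N:3]=[C:5](\NC)[C:8](=[O:6])[CH3:4]>>CN[C+:5]([NH2:3])[C:8]([O-:6])=[CH2:4]`, and the second reaction is `C/[CH:1]=[C:9](\N)[C:11](N)=[CH2:7]>>C[CH:1]1[CH2:7][C:11](N)=[C:9]1N`.

Begin with the hydrogen shift. What goes in is one open-chain molecule, `[H]/[N:3]=[C:5](\NC)[C:8](=[O:6])[CH3:4]`. Its centre is the carbon C5. C5 holds a double bond to the nitrogen N3, which carries one hydrogen of its own. It also holds a methylamino group and the carbonyl carbon C8. C8 in turn has a double bond to the oxygen O6 and a methyl group, whose carbon is C4 and one of whose hydrogens is H4. Count the hydrogens while you are there: one on N3, one on the methylamino nitrogen, three on that nitrogen's methyl group and three on C4, eight bonds to hydrogen. Read along the chain N3, C5, C8, C4 and you find the imine nitrogen at one end and the carbon that bears H4 at the other. The hydrogen crosses from end to end. C4-H4 breaks and N3-H4 forms. The bonds of the chain are redrawn to suit: C5-N3 drops to a single bond, C8-C4 rises to a double bond, and C8-O6 drops to a single bond. What comes out is `CN[C+:5]([NH2:3])[C:8]([O-:6])=[CH2:4]`. N3 is now an amino nitrogen with two hydrogens, and C4 is the methylene end of a carbon-carbon double bond. O6 bears a formal negative charge and C5 a formal positive one. No atom has left and none has joined. One open chain has become another, with two formal charges that were absent at the start.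

The level is ωB97M-V/def2-TZVP on geometries from B3LYP-D3(BJ)/def2-SVP in the gas phase throughout; each barrier is counted from the minimum at the reactant end of the path. A frequency calculation at B3LYP-D3(BJ)/def2-SVP gives the zero-point and thermal terms; the temperature is 298.15 K. From electronic energy to free energy, the first reaction's barrier in kcal/mol reads 40.9 (electronic energy), 38.1 (zero-point energy added), 37.5 (enthalpy), 38.6 (free energy, harmonic, 1 atm), 38.6 (free energy, low modes after Grimme, 1 M).

Now the ring closure. What goes in is `C/[CH:1]=[C:9](\N)[C:11](N)=[CH2:7]`, a chain of four carbons with two double bonds, one from C1 to C9 and one from C11 to C7, joined by the single bond from C9 to C11. C1 carries a methyl group and one hydrogen, C9 and C11 carry an amino group each, and C7 is a methylene end. The hydrogens here are three on the methyl group, one on C1, two on each amino nitrogen and two on C7, ten bonds to hydrogen. At the start the chain ends C1 and C7 are unbonded. C1-C7 forms, and a ring closes. C9-C1 drops to a single bond, C11-C7 drops to a single bond, and C9-C11 rises to a double bond. Nothing breaks outright here. The product, `C[CH:1]1[CH2:7][C:11](N)=[C:9]1N`, is a ring of four carbons with one double bond, and the two amino groups stand on the two carbons of that double bond. The methyl group remains on C1, and every hydrogen stays on the atom that held it at the start.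

The barrier of the second reaction, kind by kind, in kcal/mol: 42.7 (electronic energy), 41.3 (with zero-point energy), 41.1 (enthalpy), 41.7 (free energy, harmonic, 1 atm), 41.5 (free energy, low modes after Grimme, 1 M). From 1 atm to 1 M neither free-energy barrier moves: in each reaction one species becomes one saddle point. What is left of the last step once the standard state is set aside, 0.0 in the first reaction and -0.2 kcal/mol in the second, is the low modes' treatment after Grimme.

Lay the drawings side by side again. Both reactants are open chains, both carry nitrogen groups, and both have two double bonds with one single bond between them. In both, double bonds are redrawn single and a single bond is redrawn double. They part in several respects. The hydrogen shift has an oxygen and an imine nitrogen in its framework, stays an open chain and ends with formal charges on two atoms. The ring closure reshapes a framework of carbon alone, ends uncharged, and ends with a ring that was absent at the start.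

On the point of what moves, in the first reaction a hydrogen is among the atoms whose bonds form or break, in the second reaction none is; both start from one molecule and end as one. For the hydrogen shift and the ring closure in turn, adding zero-point energy moves the first reaction's barrier by -2.8 and the second reaction's by -1.4 kcal/mol: the first reaction's step is the lower by 1.4 kcal/mol. Counting the bonds to hydrogen off the drawings gave eight and ten: the first reaction has eight modes above 2,500 cm-1 in the reactant and seven at the saddle point; the second has ten and ten; in both the first count equals the number of bonds to hydrogen atoms. In the hydrogen shift, C4-H4 breaks and N3-H4 forms. Split by kind of motion, of the two zero-point steps the modes above 2,500 cm-1 give -4.3 in the first reaction and -0.4 kcal/mol in the second, 3.9 kcal/mol apart, the lower in the first reaction; all other modes together give +1.5 in the first and -1.0 kcal/mol in the second. As in 79 of 100 pairs of this kind, the reaction with a hydrogen among the atoms whose bonds form or break has the lower zero-point step. In the first reaction the bond to hydrogen that is being broken has lost its stiff stretch at the saddle point: that motion has become the way over the barrier; half a quantum of a stretch near 3,000 cm-1, some 4 kcal/mol, is no longer there to be paid. Placed among other shifts of a hydrogen, -2.8 kcal/mol is the first reaction's zero-point step; the 624 reactions from one molecule, where a hydrogen goes from carbon to nitrogen, have a median of -3.9, with the first tenth at -4.9 and the last at -3.1 kcal/mol: it lies above the last. Closures of a small ring are the company for the diene: the second reaction's zero-point step, -1.4 kcal/mol, lies between the first and the last tenth of the 2,894 reactions from one molecule with no hydrogen among the atoms whose bonds form or break, whose changing bonds close a ring of four: median -1.9, first and last tenth -3.3 and -0.8 kcal/mol. Finally, shift set against closure: the second reaction's barrier is the higher in both: by 1.8 kcal/mol in electronic energy and by 2.9 kcal/mol in free energy (low modes after Grimme, 1 M), a gap wider by 1.1 kcal/mol.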